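Take the step as drawn: `CC(C)(C)[N:2]=[N+:6]=[N-:7].N#C[C:8]#[C:3]C#N>>CC(C)(C)[n:2]1[n:6][n:7][c:3](C#N)[c:8]1C#N`. N2 carries a tert-butyl group, and C3 and C8 each carry a cyano group. N7 bears no group at all. As drawn, from left to right, this step is a 1,3-dipolar cycloaddition of an azide to an alkyne. Two bonds form, N2-C8 and N7-C3. The product is a five-membered ring.

What would the structures alone suggest? The forecaster reasoned that the two cyano groups would make the triple bond electron poor. It expected the tert-butyl group to raise the filled orbital of the azide. The azide should then donate into the alkyne, and that pairing should bring the barrier below that of an unactivated alkyne. The forecaster reasoned that two pi bonds would be traded for two new sigma bonds. The ring should gain stabilisation, and the reaction should release a great deal of energy.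

Before any number, what does "the barrier" mean: which energy, counted from where? Unless something else is named, an energy here is an electronic energy at ωB97M-V/def2-TZVP on geometries from B3LYP-D3(BJ)/def2-SVP in the gas phase and a barrier is counted from the separated molecules. On that footing the calculation arrives at a barrier that comes to 14.7 kcal/mol in electronic energy above the separated molecules at ωB97M-V/def2-TZVP//B3LYP-D3(BJ)/def2-SVP in the gas phase. The blind forecast of 12.0 kcal/mol for the barrier in electronic energy above the separated molecules at ωB97M-V/def2-TZVP//B3LYP-D3(BJ)/def2-SVP in the gas phase came out 2.7 kcal/mol too low.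

Is the bare electronic energy enough? The zero-point energy comes next, with a barrier that comes to 15.4 kcal/mol in electronic energy with zero-point energy above the separated molecules at ωB97M-V/def2-TZVP//B3LYP-D3(BJ)/def2-SVP in the gas phase. Going from electronic energy to electronic energy with zero-point energy at B3LYP-D3(BJ)/def2-SVP in the gas phase moves the barrier, counted from the separated molecules, by 0.7 kcal/mol: the two values count as about the same. The enthalpy of activation is the difference in enthalpy between the saddle point and the separated molecules, which corrects the electronic difference for zero-point and thermal energy. Here the saddle point stands at a barrier that comes to 14.9 kcal/mol in enthalpy above the separated molecules at ωB97M-V/def2-TZVP//B3LYP-D3(BJ)/def2-SVP in the gas phase. Going from electronic energy to enthalpy at B3LYP-D3(BJ)/def2-SVP in the gas phase moves the barrier, counted from the separated molecules, by 0.2 kcal/mol: the two values count as about the same.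

And the free energy? The saddle point shows a barrier that comes to 26.3 kcal/mol in free energy (harmonic, 1 atm) above the separated molecules at ωB97M-V/def2-TZVP//B3LYP-D3(BJ)/def2-SVP in the gas phase. Going from electronic energy to free energy (harmonic, 1 atm) at B3LYP-D3(BJ)/def2-SVP in the gas phase raises the barrier, counted from the separated molecules, by 11.6 kcal/mol. What of the low modes? Their treatment enters with a barrier that comes to 26.9 kcal/mol in free energy (low modes after Grimme, 1 atm) above the separated molecules at ωB97M-V/def2-TZVP//B3LYP-D3(BJ)/def2-SVP in the gas phase. The standard state is the next question, answered by a barrier that comes to 24.4 kcal/mol in free energy (harmonic, 1 M) above the separated molecules at ωB97M-V/def2-TZVP//B3LYP-D3(BJ)/def2-SVP in the gas phase. Its counterpart for the low modes is a barrier that comes to 25.0 kcal/mol in free energy (low modes after Grimme, 1 M) above the separated molecules at ωB97M-V/def2-TZVP//B3LYP-D3(BJ)/def2-SVP in the gas phase.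

How far does the barrier depend on the method? Keep the geometries and change the level: the barrier in electronic energy above the separated molecules in the gas phase, always with the saddle point and the minima on both sides as optimised at B3LYP-D3(BJ)/def2-SVP, comes to 11.1 kcal/mol at B3LYP-D3(BJ)/def2-SVP, 15.0 kcal/mol at M06-2X/6-311+G(d,p), 17.1 kcal/mol at M06-2X/def2-TZVP, 15.3 kcal/mol at ωB97X-D/6-311+G(d,p) and 14.7 kcal/mol at ωB97M-V/def2-TZVP. Set against the geometry's own level, from B3LYP-D3(BJ)/def2-SVP to M06-2X/6-311+G(d,p)//B3LYP-D3(BJ)/def2-SVP the barrier, counted from the separated molecules, rises by 3.9 kcal/mol; both barriers are in electronic energy in the gas phase. Likewise, from B3LYP-D3(BJ)/def2-SVP to M06-2X/def2-TZVP//B3LYP-D3(BJ)/def2-SVP the barrier, counted from the separated molecules, rises by 6.0 kcal/mol; both barriers are in electronic energy in the gas phase. In the same comparison, from B3LYP-D3(BJ)/def2-SVP to ωB97X-D/6-311+G(d,p)//B3LYP-D3(BJ)/def2-SVP the barrier, counted from the separated molecules, rises by 4.2 kcal/mol; both barriers are in electronic energy in the gas phase.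

Where does the step lead? The path shows a reaction energy of -63.5 kcal/mol in electronic energy between the minima at the two ends of the path at B3LYP-D3(BJ)/def2-SVP in the gas phase. The path also has a reaction energy of -71.1 kcal/mol in electronic energy between the minima at the two ends of the path at ωB97M-V/def2-TZVP//B3LYP-D3(BJ)/def2-SVP in the gas phase. The step ends with a reaction energy of -75.5 kcal/mol in electronic energy between the separate, relaxed molecules of the two sides at ωB97M-V/def2-TZVP//B3LYP-D3(BJ)/def2-SVP in the gas phase. The blind forecast of -60.0 kcal/mol for the reaction energy in electronic energy between the separate, relaxed molecules of the two sides at ωB97M-V/def2-TZVP//B3LYP-D3(BJ)/def2-SVP in the gas phase came out 15.5 kcal/mol too high.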